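Let us begin where the forecaster began, with the structures and nothing else. On the board we write `CC(C)O[C:5](=[O:10])[CH:6]=[C:3]=[O:7].c1csc([CH:9]=[O:4])c1>>CC(C)O[C:5]1=[CH:6][C:3](=[O:7])[O:4][C@@H:9](c2cccs2)[O:10]1`. As drawn, from left to right, this step is a [4+2] cycloaddition of an alpha-oxoketene with a carbonyl compound to a 1,3-dioxin-4-one. Partner A is `CC(C)O[C:5](=[O:10])[CH:6]=[C:3]=[O:7]`, which bears C3, C5, C6, O7 and O10, and partner B is `[O:4]=[CH:9]c1cccs1`, which bears O4 and C9. Let us read the left side slowly. C5 holds the isopropoxy group and the carbonyl oxygen O10, C6 links C5 to C3, and C3 is double-bonded to both C6 and O7. In the aldehyde, C9 holds the thiophene ring and is double-bonded to O4. Two bonds form, O10-C9 and C3-O4. The product holds a six-membered ring. As drawn, C5-C6 rises to a double bond, while O10-C5, C6-C3 and C9-O4 each drop to a single bond.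

The forecaster thought first of C3. The forecaster judged C3 strongly electrophilic because it was the carbon of the cumulated carbonyl and was conjugated with the ester. The forecaster reasoned that the lone pairs of O4 could attack C3 in the plane of the ketene and that the overlap should be favourable. It reasoned that O10 would then have to reach C9. It thought that the isopropoxy group on C5 should make O10 more nucleophilic and that donation from O4 into the ketene should make C9 electrophilic. The forecaster expected a concerted but strongly asynchronous transition state, with C3-O4 well formed and O10-C9 still long. It guessed a definite length for each of these two bonds. It also guessed a figure for the barrier above the complex of the two partners. The forecaster concluded that the transition state would be central because C3-O4 should be substantially formed while O10-C9 should have barely begun and the step should be exothermic.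

Now we turn to the calculation and its saddle point, which has a single imaginary frequency of 264i cm-1. We mark the two contacts on the board. The optimised structure has C3-O4 at 1.81 Å at the transition state. The forecast of 1.85 Å for C3-O4 came out 0.04 Å too long, which counts as a hit. For scale, we write beside it C3-O4 at 1.41 Å at the product end of the path. The other contact on the board is O10-C9 at 2.11 Å at the transition state. The forecast of 2.35 Å for O10-C9 came out 0.24 Å too long. Beside it goes O10-C9 at 1.44 Å at the product end of the path.

How far have these bonds come? We need a word on the yardstick: the bond orders are of Wiberg's kind, in the IAO basis and the charges are IAO charges, at B3LYP-D3(BJ)/def2-SVP. With that settled, we read a bond order of 0.41 for C3-O4 at the transition state and a bond order of 0.21 for O10-C9. Other bonds on the board come next, with a bond order of 1.42 for C6-C3 and a bond order of 1.93 for C3-O7. The ester side and the aldehyde carbonyl give a bond order of 1.20 for C5-C6, a bond order of 1.51 for O10-C5 and a bond order of 1.51 for C9-O4. C3-O4 has covered 44% of the way to its product bond order, and O10-C9 has covered 24% of the way to its product bond order. On average the two forming bonds stand at 34% of their change in bond order. The same structure carries a synchronicity of 0.70 at the transition state. The blind forecast that the transition state would be central does not hold: this is an early transition state.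

Looking at the partners as wholes, partner A has taken up 0.16 e of charge at the transition state, and partner B has given up 0.16 e of charge at the transition state. We write two frontier gaps side by side: a gap of 5.2 eV from the HOMO of partner A to the LUMO of partner B at B3LYP-D3(BJ)/def2-SVP and a gap of 5.4 eV from the HOMO of partner B to the LUMO of partner A at B3LYP-D3(BJ)/def2-SVP.

Energies are the last thing on our board, and they need a convention: barriers are counted from the complex of the two partners; unless something else is named they are given in electronic energy, in the gas phase, at ωB97M-V/def2-TZVP//B3LYP-D3(BJ)/def2-SVP. Bending the partners into their saddle-point shapes has a price: the electronic distortion energy of partner A at B3LYP-D3(BJ)/def2-SVP in the gas phase, 20.3 kcal/mol, is larger than that of partner B, 5.4 kcal/mol. Against this cost stands an electronic interaction energy of -23.5 kcal/mol between the two distorted partners at the transition state at B3LYP-D3(BJ)/def2-SVP in the gas phase. The whole step carries a reaction energy in electronic energy between the minima at the two ends of the path at ωB97M-V/def2-TZVP//B3LYP-D3(BJ)/def2-SVP in the gas phase that comes to -9.2 kcal/mol. Counted from the separated molecules, the climb comes to a 2.3 kcal/mol barrier in electronic energy above the separated molecules at B3LYP-D3(BJ)/def2-SVP in the gas phase. Counted from the complex, the calculation arrives at a 12.5 kcal/mol barrier in electronic energy above the complex of the two partners at ωB97M-V/def2-TZVP//B3LYP-D3(BJ)/def2-SVP in the gas phase. The blind forecast of 11.0 kcal/mol for the barrier in electronic energy above the complex of the two partners at ωB97M-V/def2-TZVP//B3LYP-D3(BJ)/def2-SVP in the gas phase came out 1.5 kcal/mol too low, which counts as a hit.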